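Begin at the reactant end of the path, before any bond has started to change, and keep the whole reaction in front of you: `Clc1ccc([C:2]([O:4][CH2:7][CH:5]=[CH2:6])=[CH2:1])cc1>>Clc1ccc([C:2](=[O:4])[CH2:1][CH2:6][CH:5]=[CH2:7])cc1`. As drawn, from left to right, this step is a Claisen-type [3,3]-sigmatropic rearrangement of an allyl vinyl or allyl aryl ether, sulfide or amine.

Read the left-hand molecule with me, atom by atom. What is it? An ether: O4 carries two different carbon arms. On one side stands C2, double-bonded to the methylene end C1; that is the vinyl arm. On the other side stands C7, a methylene carbon joined to C5, and C5 is double-bonded to the methylene end C6; that is the allyl arm. Walk along the chain and you pass C1, C2, O4, C7, C5 and C6: six atoms in a row, a double bond at each end of the row, and the bond O4-C7 in the middle.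

What does this step carry at those atoms? C2 bears a phenyl ring, bonded directly to it. That ring has six carbons, and the chlorine atom stands on the ring carbon opposite the one bonded to C2. C1, C6 and C7 each bear two hydrogens, and C5 bears one. The allyl arm has no group beyond these hydrogens.

Now the right-hand molecule. What has become of the ether? It is a ketone: C2 is double-bonded to O4 and still bears the chlorinated phenyl ring. From C2 a chain runs through the methylene carbons C1 and C6 to C5, and C5 is double-bonded to the methylene end C7.

Which bonds does that take? One bond forms: C1-C6, a new bond between the two methylene ends. One breaks: O4-C7, the link between the oxygen and the allyl arm. Four more change their order. C2-O4 rises to a double bond, and C7-C5 rises to a double bond. C1-C2 drops to a single bond, and C5-C6 drops to a single bond. Notice what this does to the allyl arm: C6 began as its double-bonded end and ends up attached to C1, while C7 began on the oxygen and ends up as the double-bonded end.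

And the shape of the passage between the two molecules? At the saddle point the six reacting atoms form a ring, and that ring is a boat.

At B3LYP-D3(BJ)/def2-SVP in the gas phase: electronic energies, counted from the minimum at the reactant end of the path; a bond's progress is the share made of its change in Wiberg bond order between the path's two ends. The barrier comes to 27.5 kcal/mol, the reaction energy to -20.3 kcal/mol. At the saddle point C1-C6 measures 2.39 Å (bond order 0.30) and O4-C7 measures 1.93 Å (bond order 0.43). At the saddle point the two forming and breaking bonds have come 42% of their way on the mean; its class, 2,117 steps computed alike, has a median of 44%, with eight of ten from 37% to 54%: this step lies inside that span. Of these steps the half with a reaction energy of -16.3 kcal/mol or under has its saddle points at a median of 41%, the other half at 46%: in this class the bonds have come less far at the saddle points of the more downhill steps; this step is of the more downhill half. Three classes, computed alike and ordered by their median reaction energies, each with that median and, behind it, the median of how far the bonds have come at its saddle points: a Diels-Alder reaction, 3,848 steps: -34.9 kcal/mol, 35%; this step's class, 2,117 steps: -16.3 kcal/mol, 44%; a loss of dinitrogen from a 2,5-disubstituted tetrazole to a nitrile imine, 74 steps: +20.4 kcal/mol, 68%. In this step's class the bonds have come within 10 points of the class's median in eight of ten or more of the steps: so much to allow for on a next step of the class; less far the more downhill that next step is.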